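Begin with what the forecaster could see, and what it could not. It had the two structures, the bonds that change, the level of theory, the medium and the question; it had no energy, no distance and no orbital from the calculation. Put yourself in that seat and look at the same drawing: `C[N:9](C)CC1CC1.CO[CH2:2][Br:5]>>CO[CH2:2][N+:9](C)(C)CC1CC1.[Br-:5]`. The step drawn here, read from left to right, is a Menshutkin reaction (an amine with an alkyl halide). Partner A is `C[N:9](C)CC1CC1`, which bears N9, and partner B is `CO[CH2:2][Br:5]`, which bears C2 and Br5.

What can you read off the drawing alone? Partner A is a neutral tertiary amine: N9 carries two methyl groups and a cyclopropylmethyl group. Partner B is neutral too: C2 is a methylene carbon bonded to the methoxy oxygen and to Br5. Two bonds change. N9-C2 forms and C2-Br5 breaks. On the right of the arrow N9 carries a formal positive charge, and Br5 stands alone as bromide. Those are the facts of the drawing; everything in the next few sentences is expectation.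

How would the forecaster go on from there? It reasoned that charge would arise from two neutral partners, and it expected the surrounding medium to favour the transition state over the neutral complex and pull the barrier down. The forecaster reasoned that the methoxy oxygen would donate a lone pair into the orbital emptied as the bromine departs. The forecaster concluded that this carbon should be an unusually good electrophile. The forecaster pictured a dissociative-looking transition state, with the bromine already moving off while the nitrogen would still be rather far away. It judged bromide a good leaving group and expected that to reinforce the same picture. The forecaster judged the amine a strong nucleophile and thought the cyclopropylmethyl group should add little beyond what an ethyl-like substituent would. From all this the forecaster expected the barrier to come down, and it expected an early transition state. It would name one value for the barrier, one for the carbon-bromine distance and one for the nitrogen-carbon distance.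

Now to the calculation, one item at a time, and start with the geometry. The path runs in one stage, and the saddle point on it has a single imaginary frequency of 227i cm-1. Take the bond that breaks. The path starts with a C2-Br5 distance of 2.11 Å at the reactant end of the path. The optimised saddle structure then has a C2-Br5 distance of 2.43 Å at the transition state. The forecast of 2.55 Å for C2-Br5 was 0.12 Å too long, which counts as a hit.

Now turn to the bond that forms. Here the optimised geometry has an N9-C2 distance of 2.58 Å. The forecast of 2.25 Å for N9-C2 was 0.33 Å too short. For scale, the calculation has an N9-C2 distance of 1.53 Å at the product end of the path.

How high is the climb to this structure? Unless something else is named, an energy here is a free energy (low modes after Grimme, 1 atm) at ωB97M-V/def2-TZVP on geometries from B3LYP-D3(BJ)/ma-def2-SVP (with p functions on hydrogen) in a conductor-like polarizable continuum model of acetonitrile, and a barrier is counted from the complex of the two partners; the geometries were optimised in that medium too. The calculation gives a barrier in free energy (low modes after Grimme, 1 atm) above the complex of the two partners at ωB97M-V/def2-TZVP//B3LYP-D3(BJ)/ma-def2-SVP (with p functions on hydrogen) in a conductor-like polarizable continuum model of acetonitrile that comes to 5.1 kcal/mol. The blind forecast of 11.0 kcal/mol for the barrier in free energy (low modes after Grimme, 1 atm) above the complex of the two partners at ωB97M-V/def2-TZVP//B3LYP-D3(BJ)/ma-def2-SVP (with p functions on hydrogen) in a conductor-like polarizable continuum model of acetonitrile was 5.9 kcal/mol too high. As for the whole step, the path comes to a -21.8 kcal/mol reaction energy in free energy (low modes after Grimme, 1 atm) between the minima at the two ends of the path at ωB97M-V/def2-TZVP//B3LYP-D3(BJ)/ma-def2-SVP (with p functions on hydrogen) in a conductor-like polarizable continuum model of acetonitrile.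

What is the energy at the saddle point spent on? Pull the structure apart into its two partners and ask what each one pays. The electronic distortion energy of partner B at B3LYP-D3(BJ)/ma-def2-SVP (with p functions on hydrogen) in a conductor-like polarizable continuum model of acetonitrile, 4.9 kcal/mol, is larger than that of partner A, 0.8 kcal/mol. Against those two costs stands an electronic interaction energy of -7.0 kcal/mol between the two distorted partners at the transition state at B3LYP-D3(BJ)/ma-def2-SVP (with p functions on hydrogen) in a conductor-like polarizable continuum model of acetonitrile. Which way do the frontier orbitals of the two partners pair up? The gap from the HOMO of partner B to the LUMO of partner A at B3LYP-D3(BJ)/ma-def2-SVP (with p functions on hydrogen), 8.0 eV, is larger than the gap from the HOMO of partner A to the LUMO of partner B at B3LYP-D3(BJ)/ma-def2-SVP (with p functions on hydrogen), 4.9 eV.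

One question remains, the position of the saddle point on the path. Bond orders are Wiberg bond orders in the IAO basis and charges are IAO charges, at B3LYP-D3(BJ)/ma-def2-SVP (with p functions on hydrogen). The calculation has N9-C2 with a bond order of 0.12 at the transition state and C2-Br5 with a bond order of 0.49. N9-C2 has covered 11% of the way to its product bond order, and C2-Br5 has covered 38% of the way to its product bond order. At the transition state, C2-Br5 is further along than N9-C2. The two forming and breaking bonds have made 25% of their change in bond order on average at the transition state. The blind forecast that the transition state would be early holds: the saddle point is early.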